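`Fc1c(F)c(F)c(/[CH:1]=[S+:2]/[O-:7])c(F)c1F.CS[CH:8]=[CH2:9]>>CS[C@H:8]1[C@H:1](c2c(F)c(F)c(F)c(F)c2F)[S:2][O:7][CH2:9]1`

`Fc1cccc(/[CH:1]=[S+:2]/[O-:7])c1.CS[CH:8]=[CH2:9]>>CS[C@@H:8]1[C@@H:1](c2cccc(F)c2)[S:2][O:7][CH2:9]1`

As drawn, from left to right, either reaction is a 1,3-dipolar cycloaddition of a sulfine (a thiocarbonyl oxide) to an alkene.

Same in the pentafluorophenyl member and the 3-fluorophenyl member: the alkene, and the three atoms C1, S2 and O7 that add across it. The sulfine is drawn with a double bond C1-S2 and with S2 bonded to O7, formal plus on S2, formal minus on O7, so S2 is the middle atom of the dipole. C1 carries one hydrogen and the aryl ring. In the alkene, C8 bears the methylthio group, C9 is the bare methylene end, and C8-C9 is the double bond.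

In both reactions two bonds form: C1-C8 forms and O7-C9 forms. C1-S2 drops to a single bond, and C8-C9 drops to a single bond. No bond is drawn as broken: S2 stays attached to both C1 and O7.

The one change is the aryl group on C1, and it sits directly on a reacting atom: C1 is one end of the new C1-C8 bond. In the pentafluorophenyl member all five open ring positions bear fluorine. In the 3-fluorophenyl member there is a single fluorine, meta to the ring carbon attached to C1, and the other open ring positions bear hydrogen.

Each product is a neutral saturated five-membered ring, running C1, S2, O7, C9, C8 and closing at C1, with the aryl group and the methylthio group on neighbouring carbons.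

No structure is optimised anew in the solvent model: the geometries are the gas-phase ones; the numbers compared are electronic energies at B3LYP-D3(BJ)/def2-SVP; at 1.0 kcal/mol or less a gap counts as too close to call; for either member a barrier is the height above the separated molecules. The members are compared by their exo transition states, and the endo ones are left out.

In the gas phase the barrier is 11.0 kcal/mol for the pentafluorophenyl member and 9.4 kcal/mol for the 3-fluorophenyl member, a gap of 1.6 kcal/mol with the 3-fluorophenyl member as the lower.

The pentafluorophenyl member's barrier stands at 12.2 kcal/mol and the 3-fluorophenyl member's at 11.2 kcal/mol in a conductor-like polarizable continuum model of toluene, a gap of 1.0 kcal/mol: too close to call.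

The pentafluorophenyl member's barrier moves by +1.2 kcal/mol from the gas phase to the conductor-like model of toluene, the 3-fluorophenyl member's by +1.8 kcal/mol; the gap between the two, counted as the 3-fluorophenyl member's barrier less the pentafluorophenyl member's, changes from -1.6 kcal/mol to -1.0 kcal/mol, by 0.6 kcal/mol.

Across 436 counted pairs of 356 reactions in this class, a gap moves by 0.3 kcal/mol in the median where a barrier moves by 1.2 kcal/mol (sizes alone), and by 0.6 kcal/mol or less in eight pairs of ten; of the 297 pairs whose gap is called in the gas phase, the order in the conductor-like model of toluene is the same in 272, the reverse in none and too close to call in 25; this pair is among those counted.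

Where a further pair of the class comes in, the gap in the gas phase stands for the gap in the conductor-like model of toluene, give or take 0.6 kcal/mol in eight cases of ten; a single barrier is another matter: its median move, 1.2 kcal/mol, is at least twice the gap's, 0.3 kcal/mol; what is counted is what the change of medium does to a pair's gap, not the error of the continuum model.

The gap of this pair moves by 0.6 kcal/mol, which lies within the 0.6 kcal/mol that covers eight cases of ten; and the order that is called in the gas phase cannot be called in the conductor-like model of toluene.

How often such an estimate holds was counted on some computed cases of the class; for further cases it may hold less often.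

A basis as small as def2-SVP describes oxidised sulfur poorly. B3LYP-D3(BJ)/def2-SVP puts the gas-phase barriers too low: on the same geometries ωB97M-V/def2-TZVP gives 22.6 kcal/mol for the pentafluorophenyl member and 21.5 kcal/mol for the 3-fluorophenyl member.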